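How high is the barrier when the hydride on this cobalt complex moves to its alkene? Start from the drawing, a cobalt hydride alkene complex:

`[CoH:1]<-1(<-[C-]#[O+])(<-[C-:4]#[O+])(<-[P:6](c2ccccc2)(c2ccccc2)c2ccccc2)<-[CH:2](=[CH2:5]1)CSc1nncc2cnc(n12)COC>>[Co:1](<-[C-]#[O+])(<-[C-:4]#[O+])([CH2:5][CH2:2]CSc1nncc2cnc(COC)n12)<-[P:6](c1ccccc1)(c1ccccc1)c1ccccc1`

The change drawn is an insertion of an alkene into a cobalt-hydrogen bond that gives the linear alkyl. At the start Co1 bears triphenylphosphine and two carbon monoxide ligands. Beside these ligands, the metal carries H1 and the alkene C2-C5, whose C2 bears a thioether-linked imidazotriazine ring system with a methoxymethyl group. In the end form, C5 stays on Co1, C2 carries the former H1, and the carbonyl and phosphine ligands remain on the metal. At the start the alkene is already lined up with the bond from Co1 to H1. On Co1, P6 starts opposite H1, and at the end it still stands opposite H1. C2-H1 forms while Co1-H1 and Co1-C2 turn into an agostic contact. The source of the energies and structures is OrbMol v2, a neural network potential; OrbMol v2 approximates ωB97M-V/def2-TZVPD, and a small network trained at that level on similar steps corrected both geometries and energies. The complex was treated as a singlet throughout. This is a single step of the cycle, from a complex taken as formed. No other reactive group of the molecule was tried.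

The forecaster saw the drawing, the kind of step, the method and a note on the starting form, and no number. The forecaster judged the start a saturated cobalt hydride whose side-on alkene needed little reorganisation before H1 migrated to C2, and it reasoned that cobalt-hydrogen bonds in carbonyl-rich complexes are weak and fairly acidic. It held that the carbonyl ligands withdrew charge and kept the alkene electrophilic, while the phosphine, a donor that strengthened back-donation into the alkene, lifted the barrier a little above that of an all-carbonyl analogue and left it modest. It reasoned that placing the hydrogen on the substituted carbon and the metal on terminal C5 kept the bulky phosphine away from the branch, at a small cost from the crowding at C2. The forecaster took the product for an alkyl with a vacant site that recovered some energy from an agostic contact with a carbon-hydrogen bond, perhaps the new one, or from weak contact with the sulfur. It weighed a strong carbon-hydrogen bond and a cobalt-carbon bond against the lost cobalt-hydrogen bond, the alkene's hold on the metal and one pi bond, and judged the step roughly balanced and slightly downhill. It expected an early to central saddle point, with H1 still near cobalt and C2-H1 still long.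

Now to what the calculation found. Numbers mean gas-phase electronic energy, counted from the starting form. The answer to the question is a saddle point 1.9 kcal/mol above the start. The path was followed from one starting conformer. The guess of 9.0 kcal/mol for the barrier lay 7.1 kcal/mol too high. Counted from the start, the final form is 1.7 kcal/mol lower, with a barrier of 3.6 kcal/mol for the way back. On the end minus the start the forecaster named -3.0 kcal/mol, which is 1.3 kcal/mol too low.

Turn next to the geometry around H1. At the outset Co1-H1 is 1.47 Å, at the top 1.50 Å, at the finish 1.62 Å, and at the top C2-H1 is 1.62 Å, at the finish 1.23 Å. The forecast of 1.54 Å for Co1-H1 in the transition structure lay 0.04 Å too long, and the guess for C2-H1 at the saddle, 1.68 Å, proved 0.06 Å too long. At the top Co1-C2 stands at 2.13 Å; it is 2.19 Å at the outset and 2.14 Å at the finish. The drawing leaves it out, but at the end H1 and C2 are still held by Co1, an agostic contact. C2-C5 stands at 1.40 Å at the top, against 1.37 Å at the outset and 1.47 Å at the finish, and Co1-C5 runs from 2.07 Å at the top to 1.97 Å at the finish. At the outset Co1-C4 is 1.76 Å, at the top 1.79 Å, at the finish 1.81 Å, and Co1-P6 is 2.20 Å at the outset, 2.17 Å at the top and 2.14 Å at the finish.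

Two cautions and one limit complete the answer. In one direction, forward or back, the barrier lies near the method's error, and zero-point energy is left out of the electronic energies, while a hydrogen moves in this step. Forms with the ligands rearranged were not computed.

The calculation did not choose which carbon ends on cobalt; the drawing set it.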